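Notes to self on the hydrazine plus imine hydrogen transfer. The forecaster could see the two drawn reactants, the two drawn products, the list of changing bonds and the level asked for. It could see no energy, no distance and no bond order from the calculation.

The reaction as drawn is `CC[N:1]=[CH2:6].[NH2:8][NH2:9]>>CC[NH:1][CH3:6].[H]/[N:8]=[N:9]/[H]`. To fix the names, partner A is `[NH2:8][NH2:9]`, which bears H9, H8, N8 and N9, and partner B is `[CH2:6]=[N:1]CC`, which bears N1 and C6. Reading the drawing: C6-H8 forms and N1-H9 forms, while N8-H8 breaks and N9-H9 breaks. The reacting atoms N1, C6, H8, N8, N9 and H9 make a ring of six atoms. The products are `CCNC` and `[H]/N=N/[H]`.

Now the forecast, in short. The forecaster pictured both hydrogens moving at once around that ring. It reasoned that H9 would travel like a proton between two nitrogen lone pairs. It reasoned that H8 would go over to carbon with some hydride character, and it expected this second hand-off to be the harder one. For the barrier, the forecaster argued that two strong bonds from nitrogen to hydrogen would have to stretch at once. The forecaster thought the ethyl group on N1 would matter little to that cost. For the geometry, the forming N1-H9 contact was expected to sit somewhere between a weak contact and a full bond. The breaking N8-H8 bond was expected to be stretched further than that, since the forecaster pictured its hydrogen being pushed toward carbon. The forecaster assumed that forming and breaking bonds would both stand near the middle of their change. It also assumed that the two sides would lie close in energy, so the saddle point should sit in the middle of the path.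

Next, what the calculation gives, geometry before energy. On the shape of the path, the path runs in one stage. The saddle point shows lengths of 1.48 Å for C6-H8 and 1.17 Å for N1-H9 and 1.22 Å for N8-H8 and 1.41 Å for N9-H9 at the transition state. For reference, the calculation gives N8-H8 measuring 1.03 Å at the reactant end of the path and N1-H9 measuring 1.02 Å at the product end of the path.

A word on bookkeeping: the charges are IAO charges and the bond orders are of Wiberg's kind, in the IAO basis, at B3LYP-D3(BJ)/def2-SVP. On the two new bonds, the bond order of N1-H9 at the transition state, 0.58, is larger than that of C6-H8, 0.36. On the two old ones, the bond order of N9-H9 at the transition state, 0.34, is smaller than that of N8-H8, 0.57. As an overall figure, on average the four forming and breaking bonds stand at 51% of their change in bond order at the transition state. The calculation also gives a synchronicity of 0.81 at the transition state. On charge flow, partner A has given up 0.15 e of charge at the transition state.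

Now energies, and the convention for them: energies are given in electronic energy at ωB97M-V/def2-TZVP//B3LYP-D3(BJ)/def2-SVP in the gas phase, unless something else is named, and a barrier is counted from the separated molecules. The calculation gives a barrier of 36.6 kcal/mol in electronic energy above the separated molecules at ωB97M-V/def2-TZVP//B3LYP-D3(BJ)/def2-SVP in the gas phase. Between the two sides it gives a reaction energy of 2.3 kcal/mol in electronic energy between the separate, relaxed molecules of the two sides at ωB97M-V/def2-TZVP//B3LYP-D3(BJ)/def2-SVP in the gas phase. The functional is worth noting for later: on this one geometry the barrier in electronic energy above the separated molecules in the gas phase comes to 22.1 kcal/mol at B3LYP-D3(BJ)/def2-SVP, 35.4 kcal/mol at M06-2X/def2-TZVP and 36.6 kcal/mol at ωB97M-V/def2-TZVP. Splitting the climb into its parts, the electronic distortion energy of partner A at B3LYP-D3(BJ)/def2-SVP in the gas phase, 50.8 kcal/mol, is larger than that of partner B, 13.2 kcal/mol. Against that cost the calculation sets an electronic interaction energy of -41.8 kcal/mol between the two distorted partners at the transition state at B3LYP-D3(BJ)/def2-SVP in the gas phase.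

Verdicts, item by item. On the barrier: the blind forecast of 33.0 kcal/mol for the barrier in electronic energy above the separated molecules at ωB97M-V/def2-TZVP//B3LYP-D3(BJ)/def2-SVP in the gas phase came out 3.6 kcal/mol too low. On N1-H9: the blind forecast of 1.30 Å for N1-H9 at the transition state came out 0.13 Å too long, which counts as a hit. On N8-H8: the forecast of 1.35 Å for N8-H8 came out 0.13 Å too long, which counts as a hit. On the place of the saddle point: the blind forecast that the transition state would be central holds: the saddle point is central.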